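`C[C:1](C[C:6](N)=[O:2])([CH:5]=O)[NH2:4]`

Bonds C6-C5 and O2-H4 have to be made and bonds C1-C5 and N4-H4 have to be broken: what does that ask of the atoms in `C[C:1](C[C:6](N)=[O:2])([CH:5]=O)[NH2:4]>>[H]/[N:4]=[C:1](\C)C[C:6](N)([OH:2])[CH:5]=O`, and what correction does the barrier of this step carry? In this step, as in every member of its class, a carbon-carbon bond forms, a hydrogen-oxygen bond forms, a carbon-carbon bond breaks, a hydrogen-nitrogen bond breaks, a carbon-nitrogen single bond becomes a double bond and a carbon-oxygen double bond becomes a single bond; the members are steps that start from one molecule, all from a public data set and recomputed here. Membership goes by the changing bonds and by which of them share an atom, not by what else the molecule bears; the largest member has 10 non-hydrogen atoms.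

The reactant `C[C:1]([NH2:4])([CH:5]=O)C[C:6](N)=[O:2]` is a single open-chain molecule. C1 bears a methyl group, the amino nitrogen N4, the formyl carbon C5 and a methylene group, and that methylene group links it to C6. C6 is the carbon of a primary amide: it bears the amide nitrogen and the carbonyl oxygen O2. N4 bears two hydrogens, and H4 is the one that changes partner. C5 bears its own hydrogen and its own oxygen as an aldehyde carbon. C1-C5 breaks and C6-C5 forms, which carries the formyl group from C1 across to C6. N4-H4 breaks and O2-H4 forms, which hands H4 from the nitrogen to the oxygen. C1-N4 rises to a double bond and C6-O2 drops to a single bond. The reacting atoms form a ring of six atoms at the saddle point: C1, C5, C6, O2, H4 and N4. The product `[H]/[N:4]=[C:1](\C)C[C:6](N)([OH:2])[CH:5]=O` has two new centres: an imine, in which C1 now bears the methyl and methylene groups and N4 one hydrogen, and C6, which now bears the hydroxyl oxygen O2, an amino nitrogen, the formyl group and the methylene group.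

One level throughout, B3LYP-D3(BJ)/def2-SVP, geometries and harmonic frequencies included; 298.15 K, an ideal gas at 1 atm; in this class one molecule passes through the saddle point; each barrier is taken from the minimum at the reactant end of the path. The Gibbs free energy of activation is the electronic barrier plus the changes in zero-point energy and thermal enthalpy, plus the entropy term, which is minus the temperature times the change in entropy. This step's barrier goes from 63.2 kcal/mol in electronic energy to 60.7 kcal/mol in free energy: by -2.5 kcal/mol. 53 steps of the class are counted: their median correction is -2.5 kcal/mol, and four of five run from -3.8 kcal/mol to -1.2 kcal/mol; this step's correction lies inside that range. On a further step of the class take 2.5 kcal/mol off the electronic barrier and keep a margin of 1.3 kcal/mol: that held in at least four of five counted steps. For this step the median correction gives 60.7 kcal/mol, the computed barrier 60.7 kcal/mol: a gap of 0.0 kcal/mol, inside the margin.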